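`O=[C:8]1[CH2:2][CH:6]=[C:4](C2CC2)[CH2:9][O:7]1`

A: Start with the ring as drawn. It has six atoms: C8, C2, C6, C4, C9 and O7. C8 carries the carbonyl oxygen and is joined to O7 and to the methylene C2. The cyclopropyl group sits on C4, the alkene carbon next to the methylene C9.

B: And what has to happen to that ring?

A: C2-C8 and C9-O7 break. C2-C6 and C4-C9 rise to double bonds, C6-C4 drops to a single bond, and O7-C8 rises to a double bond. So carbon dioxide leaves, and the diene `C=CC(=C)C1CC1` stays behind.

B: What did the forecaster make of that from the structures alone?

A: The forecaster reasoned that breaking a carbon-carbon and a carbon-oxygen sigma bond in concert should be costly. It argued that carbon dioxide would be a highly stabilised fragment to expel. The forecaster judged that its strong second pi bond and the conjugated diene should outweigh the two sigma bonds lost. The electronic energy was expected to go downhill.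

B: What convention do we count from?

A: Unless something else is named, an energy here is an electronic energy at ωB97M-V/def2-TZVP on geometries from B3LYP-D3(BJ)/def2-SVP in the gas phase, and a barrier is counted from the reactant at its lowest located minimum. For the saddle point, the calculation gives a 47.1 kcal/mol barrier in electronic energy above the reactant at its lowest located minimum at ωB97M-V/def2-TZVP//B3LYP-D3(BJ)/def2-SVP in the gas phase. The blind forecast of 41.0 kcal/mol for the barrier in electronic energy above the reactant at its lowest located minimum at ωB97M-V/def2-TZVP//B3LYP-D3(BJ)/def2-SVP in the gas phase was 6.1 kcal/mol too low.

B: And the two sides as separate molecules?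

A: Here the computed balance is a reaction energy of 2.1 kcal/mol in electronic energy between the separate, relaxed molecules of the two sides at ωB97M-V/def2-TZVP//B3LYP-D3(BJ)/def2-SVP in the gas phase. For the overall balance, the blind forecast of -6.0 kcal/mol for the reaction energy in electronic energy between the separate, relaxed molecules of the two sides at ωB97M-V/def2-TZVP//B3LYP-D3(BJ)/def2-SVP in the gas phase was 8.1 kcal/mol too low.

B: That bare electronic barrier is one number. What happens once zero-point energy is included?

A: The step then has a 44.5 kcal/mol barrier in electronic energy with zero-point energy above the reactant at its lowest located minimum at ωB97M-V/def2-TZVP//B3LYP-D3(BJ)/def2-SVP in the gas phase.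

B: And the enthalpy?

A: The enthalpy of activation is the enthalpy difference between saddle point and reactant, which includes zero-point energy, thermal energy and the pressure-volume term. For this step the value is a 44.6 kcal/mol barrier in enthalpy above the reactant at its lowest located minimum at ωB97M-V/def2-TZVP//B3LYP-D3(BJ)/def2-SVP in the gas phase.

B: Free energy?

A: Next comes a 44.7 kcal/mol barrier in free energy (harmonic, 1 atm) above the reactant at its lowest located minimum at ωB97M-V/def2-TZVP//B3LYP-D3(BJ)/def2-SVP in the gas phase.

B: And the low modes?

A: Their treatment brings a 44.6 kcal/mol barrier in free energy (low modes after Grimme, 1 atm) above the reactant at its lowest located minimum at ωB97M-V/def2-TZVP//B3LYP-D3(BJ)/def2-SVP in the gas phase.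

B: Last, the standard state?

A: On the other standard state, the step has a 44.6 kcal/mol barrier in free energy (low modes after Grimme, 1 M) above the reactant at its lowest located minimum at ωB97M-V/def2-TZVP//B3LYP-D3(BJ)/def2-SVP in the gas phase.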